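`COC(=O)c1ccc[c:7]([N:9]=[N+:5]=[N-:4])[n:2]1`

Take the bond that has to be made, N2-N4, and read it off the reaction as drawn: `COC(=O)c1ccc[c:7]([N:9]=[N+:5]=[N-:4])[n:2]1>>COC(=O)c1ccc[c:7]2[n:9][n:5][n:4][n:2]12`. As drawn, from left to right, this step is an azide-tetrazole ring closure.

What is the reactant? It is a six-membered ring of five carbons and one nitrogen, N2. C7 stands beside N2 and carries the azide chain, with N9, N5 and N4 in a row, a positive formal charge on N5 and a negative one on N4. On the other side of N2, the ring carbon bears the methyl ester group. And what has to be broken? As drawn, no bond breaks. N4, the end of the chain, bonds to N2, and the new bond N2-N4 closes a ring. What does the product look like? You now have a five-membered ring of C7, N9, N5, N4 and N2, four nitrogens and one carbon, and it shares N2 and C7 with the six-membered ring. N2 is bonded to C7, to the carbon that bears the ester group, and to N4. C7-N9, drawn single in the reactant, gains double-bond character. The product is drawn with no formal charges.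

No structure was relaxed in a solvent model: each such model acts on the gas-phase geometries as they are; one level serves throughout, B3LYP-D3(BJ)/def2-SVP, and the energies are electronic; each barrier stands above the reactant at its lowest located minimum. This step's barrier is 20.9 kcal/mol in the gas phase and 19.9 kcal/mol in a conductor-like polarizable continuum model of acetonitrile: the change of medium shifts the barrier by -1.0 kcal/mol. In the class as counted, 414 steps, the barrier shifts by a median of -1.2 kcal/mol, in eight of ten steps by -1.8 kcal/mol to -0.5 kcal/mol; this step is one of the counted; it lies within that span. If a further step of this class is in question, the estimate of the barrier in the conductor-like model of acetonitrile is the value in the gas phase less 1.2 kcal/mol; the margin on that is 0.7 kcal/mol, the farthest that the span runs from its median; the margin speaks of the shift alone and leaves open whether the continuum model is right; at 0.7 kcal/mol the margin is over half of the median's 1.2 kcal/mol: the rule says which way the barrier shifts rather than how far. For the step at hand, 20.9 kcal/mol less 1.2 kcal/mol gives 19.7 kcal/mol, while the conductor-like model of acetonitrile gives 19.9 kcal/mol, and that leaves 0.2 kcal/mol, inside the margin; without the 1.2 kcal/mol of the rule the gap is 1.0 kcal/mol.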